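One bond has to form and one has to break in `c1cncc([C@@H:6]([CH:3]=[CH2:5])[S:9][C:4]#[N:7])c1>>c1cncc(/[CH:6]=[CH:3]\[CH2:5][N:7]=[C:4]=[S:9])c1`: N7-C5 forms and S9-C6 breaks. On the left of the arrow, C6 carries the pyridine ring, S9 and the vinyl group, whose end carbon is C5. S9 is bonded to C4, and C4 is triple-bonded to N7. What else must change to reach the right side? C6-C3 rises to a double bond, and C3-C5 drops to a single bond. C4-S9 rises to a double bond, while the triple bond N7-C4 becomes a double bond. The step drawn here, read from left to right, is a [3,3]-sigmatropic rearrangement of an allylic cyanate or thiocyanate to an isocyanate or isothiocyanate.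

Where was the path between these two minima pinned down? The saddle point was optimised at B3LYP-D3(BJ)/def2-SVP in the gas phase, and there the reacting atoms form a ring of six atoms: C3, C5, N7, C4, S9 and C6. The minima on both sides come from that level too, and every other level below is a single point on those structures. That leaves the open questions. How high is the barrier, what is the reaction energy, and how far do these numbers differ from level to level?

Unless the sentence names something else, read every energy as electronic energy at B3LYP-D3(BJ)/def2-SVP in the gas phase and every barrier as measured from the reactant at its lowest located minimum. For the barrier, the calculation gives a 15.2 kcal/mol barrier at B3LYP-D3(BJ)/def2-SVP in the gas phase, in electronic energy, above the reactant at its lowest located minimum. The two minima are separated by a reaction energy of -14.7 kcal/mol at B3LYP-D3(BJ)/def2-SVP in the gas phase, in electronic energy, between the reactant and the product, each at its lowest located minimum.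

What does B3LYP/def2-SVP make of these structures? Its single point yields a 16.6 kcal/mol barrier at B3LYP/def2-SVP//B3LYP-D3(BJ)/def2-SVP in the gas phase, in electronic energy, above the reactant at its lowest located minimum. For the two minima it returns a reaction energy of -18.1 kcal/mol at B3LYP/def2-SVP//B3LYP-D3(BJ)/def2-SVP in the gas phase, in electronic energy, between the reactant and the product, each at its lowest located minimum. With B3LYP-D3(BJ)/def2-SVP as the reference, B3LYP/def2-SVP//B3LYP-D3(BJ)/def2-SVP gives a barrier, counted from the reactant at its lowest located minimum, that is 1.4 kcal/mol higher, in electronic energy in the gas phase.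

Now a different basis set under the same functional: what does B3LYP-D3(BJ)/def2-TZVP give? The saddle point now stands at a 15.9 kcal/mol barrier at B3LYP-D3(BJ)/def2-TZVP//B3LYP-D3(BJ)/def2-SVP in the gas phase, in electronic energy, above the reactant at its lowest located minimum. The minima are separated by a reaction energy of -10.2 kcal/mol at B3LYP-D3(BJ)/def2-TZVP//B3LYP-D3(BJ)/def2-SVP in the gas phase, in electronic energy, between the reactant and the product, each at its lowest located minimum. With B3LYP-D3(BJ)/def2-SVP as the reference, B3LYP-D3(BJ)/def2-TZVP//B3LYP-D3(BJ)/def2-SVP moves the barrier, counted from the reactant at its lowest located minimum, by no more than 0.7 kcal/mol, in electronic energy in the gas phase: the two values count as about the same.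

Next comes a different functional: what does PBE0-D3(BJ)/def2-SVP report? Its single point yields a 19.0 kcal/mol barrier at PBE0-D3(BJ)/def2-SVP//B3LYP-D3(BJ)/def2-SVP in the gas phase, in electronic energy, above the reactant at its lowest located minimum. Between the minima it returns a reaction energy of -16.1 kcal/mol at PBE0-D3(BJ)/def2-SVP//B3LYP-D3(BJ)/def2-SVP in the gas phase, in electronic energy, between the reactant and the product, each at its lowest located minimum. With B3LYP-D3(BJ)/def2-SVP as the reference, PBE0-D3(BJ)/def2-SVP//B3LYP-D3(BJ)/def2-SVP gives a barrier, counted from the reactant at its lowest located minimum, that is 3.8 kcal/mol higher, in electronic energy in the gas phase.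

And with the other basis set, PBE0-D3(BJ)/def2-TZVP? Here the saddle point stands at a 19.9 kcal/mol barrier at PBE0-D3(BJ)/def2-TZVP//B3LYP-D3(BJ)/def2-SVP in the gas phase, in electronic energy, above the reactant at its lowest located minimum. The minima are separated by a reaction energy of -11.5 kcal/mol at PBE0-D3(BJ)/def2-TZVP//B3LYP-D3(BJ)/def2-SVP in the gas phase, in electronic energy, between the reactant and the product, each at its lowest located minimum. With B3LYP-D3(BJ)/def2-SVP as the reference, PBE0-D3(BJ)/def2-TZVP//B3LYP-D3(BJ)/def2-SVP gives a barrier, counted from the reactant at its lowest located minimum, that is 4.7 kcal/mol higher, in electronic energy in the gas phase.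

One more change brings a different functional and a different basis set at once: what does M06-2X/6-31G(d) give for this saddle point? Its single point yields a 23.1 kcal/mol barrier at M06-2X/6-31G(d)//B3LYP-D3(BJ)/def2-SVP in the gas phase, in electronic energy, above the reactant at its lowest located minimum. For the two minima it returns a reaction energy of -10.6 kcal/mol at M06-2X/6-31G(d)//B3LYP-D3(BJ)/def2-SVP in the gas phase, in electronic energy, between the reactant and the product, each at its lowest located minimum. With B3LYP-D3(BJ)/def2-SVP as the reference, M06-2X/6-31G(d)//B3LYP-D3(BJ)/def2-SVP gives a barrier, counted from the reactant at its lowest located minimum, that is 7.9 kcal/mol higher, in electronic energy in the gas phase.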